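As drawn, `CC[S-:1]` carries its negative charge on S1, which sits at the end of an ethyl group. In `C[CH:7](C)[F:6]`, C7 bears F6, one hydrogen and two methyl groups. On the product side stand `CC[S:1][CH:7](C)C` and `[F-:6]`. S1-C7 forms and C7-F6 breaks, and nothing else in either molecule is redrawn.

How high should the climb be? The forecaster reasoned that the sulfur anion, being soft and polarizable, would be suited to pushing electron density into a carbon centre. It thought that fluoride should leave reluctantly, since its bond to carbon was pictured as strong and in need of stretching before sulfur could bond. The two methyl groups were expected to add to the cost. The forecaster argued that the medium would steady the compact charge of the free anion more than the spread charge at the crossing point.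

What of the balance between the two sides? The forecaster reasoned that the bare molecules would disfavour the exchange, because a strong bond would be traded for a weaker one. It expected the small fluoride ion to gain so much from the medium that the step should end up releasing energy.

Before any energy, the convention: what follows is electronic energy at ωB97M-V/def2-TZVP on geometries from B3LYP-D3(BJ)/ma-def2-SVP (with p functions on hydrogen) in a conductor-like polarizable continuum model of acetonitrile wherever nothing else is named, with each barrier counted from the separated molecules; the geometries were optimised in that medium too.

For this saddle point the calculation finds a barrier of 29.0 kcal/mol in electronic energy above the separated molecules at ωB97M-V/def2-TZVP//B3LYP-D3(BJ)/ma-def2-SVP (with p functions on hydrogen) in a conductor-like polarizable continuum model of acetonitrile. The blind forecast of 27.0 kcal/mol for the barrier in electronic energy above the separated molecules at ωB97M-V/def2-TZVP//B3LYP-D3(BJ)/ma-def2-SVP (with p functions on hydrogen) in a conductor-like polarizable continuum model of acetonitrile came out 2.0 kcal/mol too low, which counts as a hit.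

On the energy between the two sides, the blind forecast of -19.0 kcal/mol for the reaction energy in electronic energy between the separate, relaxed molecules of the two sides at ωB97M-V/def2-TZVP//B3LYP-D3(BJ)/ma-def2-SVP (with p functions on hydrogen) in a conductor-like polarizable continuum model of acetonitrile came out 13.7 kcal/mol too low.

What does the kind of energy do to the barrier? With zero-point energy, going from electronic energy to electronic energy with zero-point energy at B3LYP-D3(BJ)/ma-def2-SVP (with p functions on hydrogen) in a conductor-like polarizable continuum model of acetonitrile moves the barrier, counted from the separated molecules, by 0.9 kcal/mol, which counts as about the same. For the enthalpy, going from electronic energy to enthalpy at B3LYP-D3(BJ)/ma-def2-SVP (with p functions on hydrogen) in a conductor-like polarizable continuum model of acetonitrile moves the barrier, counted from the separated molecules, by 0.4 kcal/mol, which counts as about the same. Next in the sequence, going from electronic energy to free energy (harmonic, 1 atm) at B3LYP-D3(BJ)/ma-def2-SVP (with p functions on hydrogen) in a conductor-like polarizable continuum model of acetonitrile raises the barrier, counted from the separated molecules, by 9.4 kcal/mol.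

What is a standard state? It is the agreed concentration or pressure at which every species is counted, and for dissolved species the usual choice is a fixed molar concentration in place of a gas pressure.

With the molar choice, going from electronic energy to free energy (harmonic, 1 M) at B3LYP-D3(BJ)/ma-def2-SVP (with p functions on hydrogen) in a conductor-like polarizable continuum model of acetonitrile raises the barrier, counted from the separated molecules, by 7.5 kcal/mol.

How are the softest vibrations handled? Treated after Grimme, the same saddle point has a barrier of 39.2 kcal/mol in free energy (low modes after Grimme, 1 atm) above the separated molecules at ωB97M-V/def2-TZVP//B3LYP-D3(BJ)/ma-def2-SVP (with p functions on hydrogen) in a conductor-like polarizable continuum model of acetonitrile.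

What do other levels say on the same geometries? Side by side, keeping the structures of the saddle point and of the minima on both sides as B3LYP-D3(BJ)/ma-def2-SVP (with p functions on hydrogen) gave them, the barrier in electronic energy above the separated molecules in a conductor-like polarizable continuum model of acetonitrile is 23.2 kcal/mol at B3LYP-D3(BJ)/ma-def2-SVP (with p functions on hydrogen), 23.4 kcal/mol at B3LYP-D3(BJ)/def2-TZVP, 27.7 kcal/mol at PBE0-D3(BJ)/def2-TZVP, 30.5 kcal/mol at ωB97X-D/def2-TZVP and 29.0 kcal/mol at ωB97M-V/def2-TZVP.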